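Drawn as `C[C@@H:8]1[CH:5]=[C:7](Br)[CH2:4][N:2]=[N:6]1>>C/[CH:8]=[CH:5]\[C:7](Br)=[CH2:4].[N:2]#[N:6]`, the step carries a methyl group on C8, beside N6, and a bromine atom on C7, beside C4 and C5. As drawn, from left to right, this step is a retro-Diels-Alder loss of dinitrogen from a 3,6-dihydropyridazine to a diene. The reactant `C[C@@H:8]1[CH:5]=[C:7](Br)[CH2:4][N:2]=[N:6]1` is a six-membered ring of four carbon atoms and two nitrogen atoms, in the ring order C8, C5, C7, C4, N2, N6. It holds two double bonds, N2-N6 between the nitrogen atoms and C5-C7 between two of the carbon atoms. C8 bears the methyl group and one hydrogen, and it is the one stereocentre of the molecule. C5 bears one hydrogen, C7 bears the bromine atom, and C4 is a methylene group with two hydrogens. N2 and N6 bear nothing beyond their ring neighbours, with N6 bound to C8 and N2 bound to C4. The methyl group thus stands on one carbon attached to the nitrogen pair, and the other such carbon, C4, carries hydrogens alone. The bromine atom stands on C7, the ring neighbour of C4. Two bonds break in this step, C8-N6 and C4-N2, and these are the two ring bonds to nitrogen. The ring opens and the nitrogen pair leaves as `[N:2]#[N:6]`, in which N2-N6 is a triple bond. C8-C5 rises to a double bond, C7-C4 rises to a double bond, and C5-C7 drops to a single bond. In the open-chain diene `[CH2:4]=[C:7](Br)/[CH:5]=[CH:8]\C`, C8 keeps its methyl group and one hydrogen on the new double bond to C5, with the methyl group and C7 drawn cis across it, and C8 is a stereocentre there no longer. C4 is now a terminal methylene group on the new double bond to C7, which keeps the bromine atom. Geometries from B3LYP-D3(BJ)/def2-SVP; on them electronic energies in the gas phase, barriers from the reactant at its lowest located minimum. 15.2 kcal/mol at M06-2X/def2-TZVP, 16.2 kcal/mol at ωB97M-V/def2-TZVP: this step's barrier moves by +1.0 kcal/mol between the two. Its class, 326 steps computed alike, has a median of +1.1 kcal/mol for that change, with eight of ten from +0.9 kcal/mol to +1.5 kcal/mol: this step lies inside that span. A next step of this class computed alike: its barrier at M06-2X/def2-TZVP plus the class's median, give or take 0.4 kcal/mol, is what to expect at ωB97M-V/def2-TZVP: it held in eight of ten or more of these steps. Tried on this step: 16.3 kcal/mol expected, 16.2 kcal/mol found at ωB97M-V/def2-TZVP: off by 0.1 kcal/mol, inside the allowance.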